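Seeing `Clc1ccc([C:5]([CH:9]=[C:2]=[O:10])=[O:4])cc1.[CH:1]#[CH:7]>>Clc1ccc(-[c:5]2[cH:9][c:2](=[O:10])[cH:7][cH:1][o:4]2)cc1`, the forecaster thought at once of the central ketene carbon C2. As drawn, from left to right, this step is a [4+2] cycloaddition of an alpha-oxoketene with an alkyne to a 4H-pyran-4-one. Partner A is `[O:10]=[C:2]=[CH:9][C:5](=[O:4])c1ccc(Cl)cc1`, which bears C2, O4, C5, C9 and O10, and partner B is `[CH:1]#[CH:7]`, which bears C1 and C7.

The drawing is easy to read. In partner A, C5 carries the chlorophenyl group and is doubly bonded to O4, C9 links C5 to C2, and C2 is doubly bonded to both C9 and O10. Partner B is nothing but the triple bond C1-C7 with a hydrogen on each end. Two bonds form, O4-C1 and C2-C7. Along the way C5-C9 rises to a double bond, O4-C5 drops to a single bond and C9-C2 drops to a single bond, while the triple bond C1-C7 ends up as a double bond. The product `O=c1ccoc(-c2ccc(Cl)cc2)c1` holds a six-membered ring with one oxygen atom in it, the chlorophenyl group on the carbon next to that oxygen and the carbonyl group opposite it.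

The forecaster reasoned that C2 was a strongly electrophilic carbon. It expected C7 to bond there first and most tightly. To the forecaster the carbonyl oxygen O4 was a weak nucleophile, and it expected the bond to C1 to trail well behind. It expected a carbon-carbon distance already fairly advanced and a carbon-oxygen distance still long at the transition state. The forecaster argued that acetylene was a poor partner with no group to polarise it, and that this would keep the barrier from being low. It reasoned that the electrophilic ketene carbon and the gain on reaching the pyranone ring should keep the barrier from being very high. The forecaster concluded that one bond under way and the other hardly begun should place the transition state at a central point of the path.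

Now the calculated path. The path has a single stage. The two forming bonds are the place to look. For the carbon-carbon bond the optimised saddle point has C2-C7 measuring 2.08 Å at the transition state. The forecast of 2.10 Å for C2-C7 is 0.02 Å longer than the calculated value and counts as a hit. The finished ring has C2-C7 measuring 1.47 Å at the product end of the path. The carbon-oxygen bond comes with O4-C1 measuring 2.18 Å at the transition state. The forecast of 2.60 Å for O4-C1 is 0.42 Å longer than the calculated value. In the finished ring there is O4-C1 measuring 1.35 Å at the product end of the path.

Lengths are one measure, and bond orders are another: by bond order is meant the Wiberg bond order in the IAO basis, at B3LYP-D3(BJ)/def2-SVP. The structure at the saddle point carries O4-C1 with a bond order of 0.19 at the transition state and C2-C7 with a bond order of 0.33. In the old framework the calculation has C5-C9 with a bond order of 1.21, O4-C5 with a bond order of 1.57 and C9-C2 with a bond order of 1.44. The remaining two come to C1-C7 with a bond order of 2.55 and O10-C2 with a bond order of 1.95. O4-C1 has covered 16% of the way to its product bond order. C2-C7 has covered 31% of the way to its product bond order. On average the two forming bonds stand at 24% of their change in bond order. The blind forecast that the transition state would be central does not hold: the transition state is early.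

Energy comes next, and the level is M06-2X/def2-TZVP//B3LYP-D3(BJ)/def2-SVP in the gas phase and the energies are given in electronic energy, unless something else is named; a barrier is counted from the separated molecules. Deforming each partner to its saddle-point shape has a price: the electronic distortion energy of partner B at B3LYP-D3(BJ)/def2-SVP in the gas phase, 7.8 kcal/mol, is smaller than that of partner A, 16.0 kcal/mol. Against this the calculation sets an electronic interaction energy of -9.3 kcal/mol between the two distorted partners at the transition state at B3LYP-D3(BJ)/def2-SVP in the gas phase. The orbitals of the separate molecules are the HOMO of partner A at -7.1 eV at B3LYP-D3(BJ)/def2-SVP and the LUMO of partner A at -2.0 eV at B3LYP-D3(BJ)/def2-SVP for the one, and the HOMO of partner B at -8.0 eV at B3LYP-D3(BJ)/def2-SVP and the LUMO of partner B at 1.0 eV at B3LYP-D3(BJ)/def2-SVP for the other. The gap from the HOMO of partner B to the LUMO of partner A at B3LYP-D3(BJ)/def2-SVP, 5.9 eV, is smaller than the gap from the HOMO of partner A to the LUMO of partner B at B3LYP-D3(BJ)/def2-SVP, 8.1 eV. Across the whole step the calculation has a -57.8 kcal/mol reaction energy in electronic energy between the separate, relaxed molecules of the two sides at M06-2X/def2-TZVP//B3LYP-D3(BJ)/def2-SVP in the gas phase.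

Last comes the height of the climb. The barrier in electronic energy above the separated molecules in the gas phase, always with the saddle point and the minima on both sides as optimised at B3LYP-D3(BJ)/def2-SVP, comes to 14.6 kcal/mol at B3LYP-D3(BJ)/def2-SVP, 16.4 kcal/mol at PBE0-D3(BJ)/def2-TZVP, 22.5 kcal/mol at ωB97X-D/6-311+G(d,p), 23.1 kcal/mol at ωB97X-D/def2-TZVP and 23.3 kcal/mol at M06-2X/def2-TZVP. The blind forecast of 27.0 kcal/mol for the barrier in electronic energy above the separated molecules at M06-2X/def2-TZVP//B3LYP-D3(BJ)/def2-SVP in the gas phase lies 3.7 kcal/mol over the calculated value.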